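What can be read off the drawing alone? The reactant is `N/N=N/OCO`, with labels `N/[N:7]=[N:3]/[O:4][CH2:1]O`. C1 is a methylene carbon that bears a hydroxyl group and is bonded to O4. O4 is bonded to N3, and N3 is doubly bonded to N7. N7 bears an amino group. The product is `N[N:7]([CH2:1]O)[N:3]=[O:4]`, in which C1, still bearing its hydroxyl group, is bonded to N7.

Which bonds have to change? C1-N7 forms. C1-O4 breaks. O4-N3 rises to a double bond, and N3-N7 drops to a single bond. The reacting atoms C1, O4, N3 and N7 form a ring of four atoms at the transition state.

What would one say without a calculation? The forecaster reasoned that a saturated carbon shifting within a closed four-atom ring should be electronically disfavoured, and it reasoned that the climb should therefore be hard. The forecaster thought that the hydroxyl group on the migrating carbon would take up positive charge developing there, so that both partial bonds should be stretched. The forecaster argued that the electrons left on the oxygen would go into the new nitrogen-oxygen double bond, and it thought that the amino group would make the receiving nitrogen nucleophilic. The forecaster concluded that cleavage would run further than bond formation, so that the forming bond was expected to be the more stretched of the two.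

How long are the two partial bonds at the saddle point? The calculation gives lengths of 2.33 Å for C1-N7 and 2.27 Å for C1-O4 at the transition state. For the forming bond, the forecast of 2.10 Å for C1-N7 came out 0.23 Å too short. For the breaking bond, the forecast of 1.95 Å for C1-O4 came out 0.32 Å too short.

A length alone does not say how much of a bond is left, and a second measure is needed. Here by bond order is meant the Wiberg bond order in the IAO basis, by charge the IAO charge, at B3LYP-D3(BJ)/def2-SVP on the data set's geometries. The calculation gives C1-N7 with a bond order of 0.26 at the transition state and C1-O4 with a bond order of 0.31. What share of its change does each figure stand for? On that question, C1-N7 stands at 27% of its change in bond order, and C1-O4 stands at 68% of its change in bond order. On which bond is further along: the blind forecast that C1-O4 would be further along than C1-N7 at the transition state holds: at the transition state, C1-O4 is further along than C1-N7.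

What of the two bonds that stay in place and only change their order? The calculation gives O4-N3 with a bond order of 1.31 at the transition state and N3-N7 with a bond order of 1.63.

Does the migrating carbon carry the positive charge that was pictured for it? The calculation gives C1 with a charge of 0.06 e, beside O4 with a charge of -0.44 e and N7 with a charge of -0.11 e.

Which side does the saddle point look like? By the calculation, on average the two forming and breaking bonds stand at 47% of their change in bond order, and the transition state is central.

Only now the energies, and a sceptic asks what they are and whose. By convention, barriers are counted from the reactant as the data set optimised it on its own; unless something else is named they are given in electronic energy, in the gas phase, at B3LYP-D3/TZVP. The energies are the RGD1 data set's own, at B3LYP-D3/TZVP; the set assigned the saddle point to this reaction with a trained classifier and reports no path followed from it at a DFT level; bond orders and charges are ours, at B3LYP-D3(BJ)/def2-SVP on the data set's geometries. How high is the climb? The calculation gives a barrier of 47.1 kcal/mol in electronic energy at B3LYP-D3/TZVP in the gas phase (above the reactant as the data set optimised it on its own). On that figure, the blind forecast of 40.0 kcal/mol for the barrier in electronic energy at B3LYP-D3/TZVP in the gas phase (above the reactant as the data set optimised it on its own) came out 7.1 kcal/mol too low. How do the two sides compare? The calculation gives a reaction energy of 1.1 kcal/mol in electronic energy at B3LYP-D3/TZVP in the gas phase (between the molecules of the two sides, each as the data set optimised it on its own). For the way back the calculation gives a reverse barrier of 46.0 kcal/mol in electronic energy at B3LYP-D3/TZVP in the gas phase (above the product as the data set optimised it on its own).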